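`COC(=O)C[C:7]#[N+:4][S-:1].COC(=O)O[CH:2]=[CH2:6]>>COC(=O)C[C:7]1=[N:4][S:1][C@@H:2](OC(=O)OC)[CH2:6]1`

`CCC[C:7]#[N+:4][S-:1].COC(=O)O[CH:2]=[CH2:6]>>CCC[C:7]1=[N:4][S:1][C@@H:2](OC(=O)OC)[CH2:6]1`

Each of the two reactions drawn here, read from left to right, is a 1,3-dipolar cycloaddition of a nitrile sulfide to an alkene.

Same in the (methoxycarbonyl)methyl member and the propyl member: the alkene and the reacting core of the nitrile sulfide. In the alkene, C2 is bonded to the oxygen of a methyl carbonate group, and C6 is the terminal methylene carbon. In the nitrile sulfide, C7 is triply bonded to N4, N4 is bonded to S1, and the drawing puts a formal plus charge on N4 and a formal minus charge on S1.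

Two bonds form in both reactions: C7-C6 and S1-C2. So C7 ends up on the methylene end of the alkene, and S1 on the carbon that bears the carbonate oxygen. Nothing is drawn as breaking outright: C6-C2 drops to a single bond, and C7-N4 goes from triple to double.

The one changed group sits directly on C7, an atom that gains a bond. In the (methoxycarbonyl)methyl member it is a methylene carbon carrying a methyl ester; in the propyl member it is an unbranched chain of three carbons. No bond inside this group changes in the drawing.

Each product is a neutral five-membered ring of C7, N4, S1, C2 and C6, with a carbon-nitrogen double bond and a nitrogen-sulfur single bond. The carbonate stays on C2, now a stereocentre drawn with one configuration, and the changed group stays on C7.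

A gap is called only where it is larger than 1.0 kcal/mol; each structure is the one optimised at B3LYP-D3(BJ)/def2-SVP, whatever the level of its energy; the numbers compared are electronic energies in the gas phase; both members' barriers are counted from the separated molecules.

At M06-2X/def2-TZVP, the (methoxycarbonyl)methyl member has a barrier of 8.4 kcal/mol and the propyl member one of 11.1 kcal/mol: the (methoxycarbonyl)methyl member has the lower barrier, by 2.7 kcal/mol.

At ωB97M-V/def2-TZVP the calculation gives 7.2 kcal/mol for the (methoxycarbonyl)methyl member and 9.8 kcal/mol for the propyl member, a gap of 2.6 kcal/mol with the (methoxycarbonyl)methyl member as the lower.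

Between M06-2X/def2-TZVP and ωB97M-V/def2-TZVP the two barriers move by -1.2 kcal/mol (the (methoxycarbonyl)methyl member) and -1.3 kcal/mol (the propyl member); the gap, the propyl member's barrier less the (methoxycarbonyl)methyl member's, goes from +2.7 kcal/mol to +2.6 kcal/mol: a move of 0.1 kcal/mol.

Taking the counted pairs of the class together, 1,039 pairs of 586 reactions, the sizes of the moves have these medians: 1.3 kcal/mol for a barrier, 0.3 kcal/mol for a gap; for eight of ten gaps the move is 0.5 kcal/mol or less; counted over the 696 pairs whose gap is called at M06-2X/def2-TZVP: the same order at ωB97M-V/def2-TZVP in 641, the other order in none, too close to call in 55; the count takes in this pair too.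

With a further pair of the class in view, carry the gap over from M06-2X/def2-TZVP to ωB97M-V/def2-TZVP unchanged and allow 0.5 kcal/mol, which covers eight cases of ten; against a gap's 0.3 kcal/mol, a barrier's own median move is 1.3 kcal/mol: twice as much or more; the 0.5 kcal/mol comes from the spread of the gaps' moves and says nothing of the error of either level.

With 0.1 kcal/mol, the move of this pair's gap lies within the allowance of 0.5 kcal/mol; the (methoxycarbonyl)methyl member has the lower barrier at M06-2X/def2-TZVP and at ωB97M-V/def2-TZVP alike: the order holds.

How often such an estimate holds was counted on some computed cases of the class; for further cases it may hold less often.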